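`N#C[c:8]1[cH:9][cH:2]o[cH:4]1` is the furan, with the cyano group on C8. C4 lies between C8 and the ring oxygen. C2 is bonded to the ring oxygen and to C9, and it carries a hydrogen, as C4 does. `c1csc([CH:5]=[O:3])c1` is the aldehyde: the thiophene ring stands on C5, and C5 is double-bonded to O3.

The furan offers C2 and C4 as its two reacting carbons, and the aldehyde offers C5 and O3. Two bonds form, and there are two ways to connect the ends. C5 can join C4 while O3 joins C2: those are the meta paths. Or C5 can join C2 while O3 joins C4: those are the para paths. Each connection comes under two names, exo and endo, with the same bonds, and that makes four paths. On all four, C5-O3 drops to a single bond and C8-C9 gains double-bond character. At each transition state the reacting atoms form a ring of six atoms.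

Open questions for later me. How far have the new bonds come at each saddle point? How high is each barrier from the common zero? Does meta against para separate the paths, or exo against endo? How evenly do the two new bonds move?

Conventions now. Bond orders are Wiberg bond orders in the IAO basis and charges are IAO charges, at B3LYP-D3(BJ)/def2-SVP. For the energies, the level is ωB97M-V/def2-TZVP//B3LYP-D3(BJ)/def2-SVP in the gas phase and the energies are given in electronic energy, unless something else is named; a barrier is counted from the separated molecules.

Take the exo meta path, `N#C[c:8]1[cH:9][cH:2]o[cH:4]1.c1csc([CH:5]=[O:3])c1>>N#C[C:8]1=[CH:9][C@H:2]2O[C@@H:4]1[C@H:5](c1cccs1)[O:3]2`. Its new bonds are C4-C5 and C2-O3, and its product is `N#CC1=C[C@H]2O[C@@H]1[C@H](c1cccs1)O2`. The two forming bonds have made 54% of their change in bond order on average at the transition state of the exo meta path. This route comes to a barrier on the exo meta path of 29.5 kcal/mol in electronic energy above the separated molecules at ωB97M-V/def2-TZVP//B3LYP-D3(BJ)/def2-SVP in the gas phase.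

Now the endo para path. Here the new bonds are C2-C5 and C4-O3, and the product is `N#CC1=C[C@@H]2O[C@H]1O[C@@H]2c1cccs1`. The two forming bonds have made 56% of their change in bond order on average at the transition state of the endo para path. The computed profile shows a barrier on the endo para path of 28.7 kcal/mol in electronic energy above the separated molecules at ωB97M-V/def2-TZVP//B3LYP-D3(BJ)/def2-SVP in the gas phase.

The endo meta path shares its new bonds with the exo meta path and leads to `N#CC1=C[C@@H]2O[C@H]1[C@H](c1cccs1)O2`. The two forming bonds have made 54% of their change in bond order on average at the transition state of the endo meta path. In the calculation this route has a barrier on the endo meta path of 28.2 kcal/mol in electronic energy above the separated molecules at ωB97M-V/def2-TZVP//B3LYP-D3(BJ)/def2-SVP in the gas phase.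

The exo para path shares its new bonds with the endo para path and ends at `N#CC1=C[C@H]2O[C@@H]1O[C@@H]2c1cccs1`. The two forming bonds have made 55% of their change in bond order on average at the transition state of the exo para path. This route has a barrier on the exo para path of 29.6 kcal/mol in electronic energy above the separated molecules at ωB97M-V/def2-TZVP//B3LYP-D3(BJ)/def2-SVP in the gas phase.

Now the barriers side by side, starting with the two endo paths. The barrier in electronic energy above the separated molecules at ωB97M-V/def2-TZVP//B3LYP-D3(BJ)/def2-SVP in the gas phase of the endo meta path and that of the endo para path lie 0.5 kcal/mol apart, which counts as about the same. The endo meta path and the endo para path lie too close to name a winner. Across the four paths the calculation finds a range of 1.4 kcal/mol between the lowest and the highest value of the barrier in electronic energy above the separated molecules at ωB97M-V/def2-TZVP//B3LYP-D3(BJ)/def2-SVP in the gas phase in the series.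

What about exo against endo inside each pair? For the meta pair, the barrier in electronic energy above the separated molecules at ωB97M-V/def2-TZVP//B3LYP-D3(BJ)/def2-SVP in the gas phase on the exo meta path, 29.5 kcal/mol, is higher than that on the endo meta path, 28.2 kcal/mol. For the para pair, the barrier in electronic energy above the separated molecules at ωB97M-V/def2-TZVP//B3LYP-D3(BJ)/def2-SVP in the gas phase on the exo para path, 29.6 kcal/mol, and that on the endo para path, 28.7 kcal/mol, are about the same.

On to the saddle points themselves. Where on the path does each one stand? The transition state is central in all four paths. And how evenly do the two new bonds move? In rising order of the synchronicity at the transition state: the exo meta path, 0.86, and the endo meta path, 0.87, and the endo para path, 0.89, about the same; the exo para path, 0.98. For the exo para path the bonds can be named: at the transition state of the exo para path, C4-O3 and C2-C5 are about equally far along.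

What charge do the two aldehyde atoms carry at each saddle point? The optimised structures have -0.46 e on O3 at the transition state of the exo meta path with 0.12 e on C5. Beside that stand -0.45 e on O3 at the transition state of the endo meta path with 0.12 e on C5. Then come -0.41 e on O3 at the transition state of the endo para path with 0.11 e on C5. The remaining pair of values is -0.43 e on O3 at the transition state of the exo para path with 0.11 e on C5.

One thing left to note down: where do the four products lie against the separated molecules? The calculation lists them in rising order of the reaction energy in electronic energy between the separate, relaxed molecules of the two sides at ωB97M-V/def2-TZVP//B3LYP-D3(BJ)/def2-SVP in the gas phase: the endo meta path, 5.6 kcal/mol, and the exo meta path, 5.6 kcal/mol, and the endo para path, 5.8 kcal/mol, and the exo para path, 5.8 kcal/mol, about the same.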